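The cyclobutyl member: `C1CC([CH2:10]/[CH:9]=[CH:7]\[CH:2]=[CH:6]/[CH:4]=[CH2:11])C1>>C1CC(/[CH:10]=[CH:9]/[CH:7]=[CH:2]\[CH:6]=[CH:4]/[CH3:11])C1`

The dimethoxymethyl member: `COC(OC)[CH2:10]/[CH:9]=[CH:7]\[CH:2]=[CH:6]/[CH:4]=[CH2:11]>>COC(OC)/[CH:10]=[CH:9]/[CH:7]=[CH:2]\[CH:6]=[CH:4]/[CH3:11]`

The two reactions shown share their class: either one, taken from left to right as drawn, is a [1,7]-sigmatropic hydrogen shift.

One thing differs between the two structures: the group on C10, a cyclobutyl ring in the cyclobutyl member and a dimethoxymethyl group, one carbon bearing two methoxy groups, in the dimethoxymethyl member. The labels run alike in both, and the account of the bonds goes for both members.

On the left-hand side stands an open chain of seven carbons in the order C10, C9, C7, C2, C6, C4, C11. It is saturated at C10, which carries H10 and the group, and it ends in a methylene at C11. On the right-hand side the chain ends in a methyl at C11, and C10 is an alkene carbon.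

H10-C11 forms and H10-C10 breaks. C10-C9, C7-C2 and C6-C4 each rise to a double bond; C9-C7, C2-C6 and C4-C11 each drop to a single bond.

On both sides the group stands directly on C10, an atom whose bonds change: the carbon that has H10 on the left and a double bond to C9 on the right. C11, which has the former H10 on the right, lies at the opposite end of the chain from the group.

The structures of reactants and products were optimised once, in the gas phase, and both media use them; both reaction energies are defined alike: the difference between the reactant and the product, each at its lowest located minimum, with the left-hand side subtracted; a difference of 1.0 kcal/mol or less is too close to call; above that, the lower reaction energy is the more negative or less positive one; only the medium changes; the reaction energies stay electronic and at B3LYP-D3(BJ)/def2-SVP.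

In the gas phase, -3.4 kcal/mol is computed as the reaction energy of the cyclobutyl member, -1.0 kcal/mol as that of the dimethoxymethyl member: a difference of 2.4 kcal/mol, and the cyclobutyl member lies lower.

In a conductor-like polarizable continuum model of toluene the cyclobutyl member shows a reaction energy of -3.5 kcal/mol, the dimethoxymethyl member one of -1.3 kcal/mol; the cyclobutyl member's reaction energy is the lower of the two, by 2.2 kcal/mol.

The dimethoxymethyl member's reaction energy less the cyclobutyl member's equals the energy of an exchange on paper, in which the dimethoxymethyl member's reaction runs forwards and the cyclobutyl member's backwards.

From the gas phase to the conductor-like model of toluene, -0.1 kcal/mol is the shift of the cyclobutyl member's reaction energy and -0.3 kcal/mol that of the dimethoxymethyl member's; with its sign, the difference is +2.4 kcal/mol before and +2.2 kcal/mol after the change, 0.2 kcal/mol apart.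

The count for this class covers 140 pairs built from 63 reactions: by size, reaction energies shift by 0.1 kcal/mol in the median and differences change by 0.1 kcal/mol; eight in ten differences change by no more than 0.3 kcal/mol; a lower member can be named in the gas phase in 90 pairs: in the conductor-like model of toluene the same member is lower in 88, the other in none, and the call is too close in 2; this pair was itself counted.

Given a further pair from this class, take the difference as it stands in the gas phase and use that value in the conductor-like model of toluene: eight pairs out of ten stay within 0.3 kcal/mol; the ranking is kept in 88 of 90 ranked pairs; single reaction energies are shifted no more than differences in this class: 0.1 kcal/mol against 0.1 kcal/mol in the median; the accuracy of the continuum model is not what these counts test.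

For this pair the rule is off by 0.2 kcal/mol, a miss within the 0.3 kcal/mol that covers eight pairs in ten; and the cyclobutyl member keeps the lower reaction energy from the gas phase to the conductor-like model of toluene.

How often such an estimate holds was counted on some computed cases of the class; for further cases it may hold less often.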